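`COC(=O)C[C:3](=[CH2:9])[CH2:4][O:1][C:7](OC)=[CH2:5]`

A: Start with the ring of six atoms in which the bonds change: O1, C4, C3, C9, C5 and C7. In `COC(=O)C[C:3](=[CH2:9])[CH2:4][O:1][C:7](OC)=[CH2:5]` five of the links are already there, and the gap lies between the two methylene ends, C9 and C5.
B: Then what happens around that ring?
A: C5-C9 forms and O1-C4 breaks. C7-O1 rises to a double bond, C4-C3 rises to a double bond, C5-C7 drops to a single bond and C3-C9 drops to a single bond. The outcome is `COC(=O)C[C:3]([CH2:9][CH2:5][C:7](OC)=[O:1])=[CH2:4]`, a diester in which C7 has become an ester carbon.
B: And the shape at the saddle point?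
A: There the reacting atoms form a ring of six atoms, a boat. The saddle point and the minima on both sides were optimised at B3LYP-D3(BJ)/def2-SVP, and every other level is a single point on those geometries.
B: So the open questions are these. How high is the barrier at the level of the geometry, and what does each of the other levels do to it? State your convention before any number.
A: Throughout, energies are given in electronic energy at B3LYP-D3(BJ)/def2-SVP in the gas phase, unless something else is named, and a barrier is counted from the reactant at its lowest located minimum.
B: Begin with the dispersion term, then the basis sets, then the other two levels.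
A: For the dispersion term, at B3LYP-D3(BJ)/def2-SVP, in electronic energy, the D3(BJ) dispersion term lowers the barrier, counted from the reactant at its lowest located minimum, by 1.9 kcal/mol.
B: Next the two other basis sets with the same name in front.
A: In the calculation, going from B3LYP-D3(BJ)/def2-SVP to B3LYP-D3(BJ)/6-31G(d)//B3LYP-D3(BJ)/def2-SVP, in electronic energy in the gas phase, lowers the barrier, counted from the reactant at its lowest located minimum, by 1.6 kcal/mol. Likewise, going from B3LYP-D3(BJ)/def2-SVP to B3LYP-D3(BJ)/def2-TZVP//B3LYP-D3(BJ)/def2-SVP, in electronic energy in the gas phase, lowers the barrier, counted from the reactant at its lowest located minimum, by 1.5 kcal/mol.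
B: And the remaining two?
A: Here going from B3LYP-D3(BJ)/def2-SVP to M06-2X/6-311+G(d,p)//B3LYP-D3(BJ)/def2-SVP, in electronic energy in the gas phase, raises the barrier, counted from the reactant at its lowest located minimum, by 5.0 kcal/mol. For the other one, going from B3LYP-D3(BJ)/def2-SVP to ωB97X-D/6-311+G(d,p)//B3LYP-D3(BJ)/def2-SVP, in electronic energy in the gas phase, raises the barrier, counted from the reactant at its lowest located minimum, by 4.0 kcal/mol.
B: Those are the shifts. What are the barriers themselves, in that order?
A: The computed values are as follows: with the saddle point and the minima on both sides kept as optimised at B3LYP-D3(BJ)/def2-SVP, the barrier in electronic energy above the reactant at its lowest located minimum in the gas phase comes to 23.0 kcal/mol at B3LYP-D3(BJ)/def2-SVP, 24.9 kcal/mol at B3LYP/def2-SVP, 21.4 kcal/mol at B3LYP-D3(BJ)/6-31G(d), 21.5 kcal/mol at B3LYP-D3(BJ)/def2-TZVP, 28.0 kcal/mol at M06-2X/6-311+G(d,p) and 26.9 kcal/mol at ωB97X-D/6-311+G(d,p).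
B: What about the energy of the whole step, from one side to the other?
A: The geometry's own level yields a reaction energy in electronic energy between the separate, relaxed molecules of the two sides at B3LYP-D3(BJ)/def2-SVP in the gas phase that comes to -35.6 kcal/mol.
B: And with the dispersion term left out?
A: That single point has a reaction energy in electronic energy between the separate, relaxed molecules of the two sides at B3LYP/def2-SVP//B3LYP-D3(BJ)/def2-SVP in the gas phase that comes to -35.3 kcal/mol.
B: The two basis sets?
A: One comes with a reaction energy in electronic energy between the separate, relaxed molecules of the two sides at B3LYP-D3(BJ)/6-31G(d)//B3LYP-D3(BJ)/def2-SVP in the gas phase that comes to -37.1 kcal/mol. The other comes with a reaction energy in electronic energy between the separate, relaxed molecules of the two sides at B3LYP-D3(BJ)/def2-TZVP//B3LYP-D3(BJ)/def2-SVP in the gas phase that comes to -35.9 kcal/mol.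
B: Finish with the last two levels.
A: One of them has a reaction energy in electronic energy between the separate, relaxed molecules of the two sides at M06-2X/6-311+G(d,p)//B3LYP-D3(BJ)/def2-SVP in the gas phase that comes to -36.1 kcal/mol. For the final level the result is a reaction energy in electronic energy between the separate, relaxed molecules of the two sides at ωB97X-D/6-311+G(d,p)//B3LYP-D3(BJ)/def2-SVP in the gas phase that comes to -39.2 kcal/mol.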